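`[NH:6]=[NH:4].C/[N:8]=[CH:7]/c1cccc(F)c1`

Notes to self on this step. The imine carbon C7 carries one hydrogen and a phenyl ring with a fluorine in the meta position, and the imine nitrogen N8 carries a methyl group. On the other partner each nitrogen carries a single hydrogen: H6 sits on N6, H4 sits on N4, and N6 is double-bonded to N4. As drawn: `[NH:6]=[NH:4].C/[N:8]=[CH:7]/c1cccc(F)c1>>C[NH:8][CH2:7]c1cccc(F)c1.[N:6]#[N:4]`. The step drawn here, read from left to right, is a transfer of two hydrogens from cis-diimide to an imine. Reading the two sides against each other, H6-C7 and H4-N8 form, and H6-N6 and N4-H4 break. C7-N8 drops to a single bond, and N6-N4 ends up as the triple bond of dinitrogen.

The forecaster reasoned that N8 would be basic through its lone pair and would attract H4 early. The methyl group on N8 should add to that basicity. It expected C7 to take H6 in a more hydride-like way and to trail that transfer. The forecaster concluded that H4-N8 would form before H6-C7. The forecaster judged that no intermediate would intervene, because a zwitterion left by one transfer should not be a minimum with the second hydrogen poised to follow. It expected the whole path to run in one stage. The forecaster pictured the transition state lying roughly midway along the path. The forecaster argued that the polar imine should make the barrier a little lower than for an unactivated alkene.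

Now the path. What follows is electronic energy at B3LYP-D3(BJ)/def2-SVP in the gas phase wherever nothing else is named, with each barrier counted from the complex of the two partners. Also, by bond order is meant the Wiberg bond order in the IAO basis, by charge the IAO charge. Watch H4-N8 and H6-C7: at 26% of the stretch of the path in which the bonds change the electronic energy at B3LYP-D3(BJ)/def2-SVP in the gas phase is 2.5 kcal/mol above the complex of the two partners, with H6-C7 at 1.82 Å (bond order 0.11), H4-N8 at 1.55 Å (0.20), H6-N6 at 1.09 Å (0.79), N4-H4 at 1.11 Å (0.71).

Where does the transition state lie? The transition state comes at 38% of the stretch of the path in which the bonds change. The blind forecast that the transition state would be central does not hold: judged by how far the bond changes have come at the transition state, 24% on average (under 40% early, over 60% late), the transition state is early; the per cent of the stretch says where it lies on the way, which is another measure.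

How high is it? The calculation gives a 9.2 kcal/mol barrier in electronic energy above the complex of the two partners at ωB97M-V/def2-TZVP//B3LYP-D3(BJ)/def2-SVP in the gas phase. The path's own profile has a 3.3 kcal/mol barrier in electronic energy above the complex of the two partners at B3LYP-D3(BJ)/def2-SVP in the gas phase. The blind forecast of 21.0 kcal/mol for the barrier in electronic energy above the complex of the two partners at B3LYP-D3(BJ)/def2-SVP in the gas phase was 17.7 kcal/mol too high.

Do H6-N6 and H6-C7 move together? Along the path H6-N6 and H6-C7 change together. As for the sequence of H4-N8 and H6-C7, the blind forecast that H4-N8 would change before H6-C7 along the path has the numbers leaning in its favour: they put H4-N8 ahead, though not by enough on every measure for a firm call. On the shape of the path, the forecast that the path would run in one stage holds: along the path the bonds change in one stage.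

Next stop, H6-N6 and N4-H4: at 77% of the stretch of the path in which the bonds change the electronic energy at B3LYP-D3(BJ)/def2-SVP in the gas phase is 36.5 kcal/mol below the complex of the two partners, with H6-C7 at 1.12 Å (bond order 0.81), H4-N8 at 1.02 Å (0.82), H6-N6 at 1.70 Å (0.10), N4-H4 at 1.68 Å (0.09). The point at 77% of that stretch is not the path's end: its energy stands 23.8 kcal/mol above the minimum at the product end of the path. The whole step comes with a -60.3 kcal/mol reaction energy in electronic energy between the minima at the two ends of the path at B3LYP-D3(BJ)/def2-SVP in the gas phase. B3LYP-D3(BJ)/def2-SVP puts this step's reaction energy too high: on the same geometries ωB97M-V/def2-TZVP gives -67.4 kcal/mol.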